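`[CH3:7][OH:1].C[C@H](c1ccoc1)[CH:4]=[O:2]`

Start with what hangs on the reacting atoms. C7 carries the hydroxyl oxygen O1, with H1 on it, and the hydrogen H7. C4 is an aldehyde carbon with O2 on it, and the carbon next to C4 bears a methyl group and a furan ring. The whole change as drawn is `[CH3:7][OH:1].C[C@H](c1ccoc1)[CH:4]=[O:2]>>[CH2:7]=[O:1].C[C@H](c1ccoc1)[CH2:4][OH:2]`. On the right stand `[CH2:7]=[O:1]` and the alcohol `C[C@@H]([CH2:4][OH:2])c1ccoc1`, and the furan ring and the methyl group look the same on both sides. Two bonds form, H7-C4 and H1-O2, and two break, H7-C7 and O1-H1. Meanwhile C7-O1 rises to a double bond and C4-O2 drops to a single bond.

As drawn, from left to right, this step is an uncatalysed transfer of two hydrogens from an alcohol to a carbonyl group.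

The forecaster reasoned that moving a hydride between neutral partners with no metal or acid to help would be expensive. It thought C4 would be only moderately electrophilic. It argued that C7 should build up partial positive character while losing H7. The forecaster judged that the groups next to C4 would do nothing to ease the barrier. The forecaster expected a transition state late on the path, with the new bond to C4 fairly well developed. The forecaster argued that moving H1 should cost little, so O1-H1 would change before H7-C7. It thought the carbon-to-carbon shift of H7 would be the demanding motion. It expected one passage through a single transition state, since a shift of H1 alone would give an unstable charge-separated pair.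

For the path that comes next, unless something else is named, an energy here is an electronic energy at B3LYP-D3(BJ)/def2-SVP in the gas phase, and a barrier is counted from the complex of the two partners. Bond orders are Wiberg bond orders in the IAO basis.

Where does the transition state lie? The transition state lies at 47% of the stretch of the path in which the bonds change. For H7 and H1, 47% into the stretch of the path in which the bonds change, the electronic energy at B3LYP-D3(BJ)/def2-SVP in the gas phase stands at 33.4 kcal/mol above the complex of the two partners; H7-C4 is 1.34 Å long (bond order 0.47), H1-O2 is 1.18 Å long (0.45), H7-C7 is 1.35 Å long (0.47), O1-H1 is 1.21 Å long (0.42).

For the height of this saddle, the calculation offers a barrier in electronic energy above the complex of the two partners at ωB97M-V/def2-TZVP//B3LYP-D3(BJ)/def2-SVP in the gas phase that comes to 36.7 kcal/mol. Alongside it stands a barrier in electronic energy above the complex of the two partners at B3LYP-D3(BJ)/def2-SVP in the gas phase that comes to 33.4 kcal/mol. The blind forecast of 45.0 kcal/mol for the barrier in electronic energy above the complex of the two partners at B3LYP-D3(BJ)/def2-SVP in the gas phase lies 11.6 kcal/mol over the calculated value. As to position, the blind forecast that the transition state would be late does not hold: the four forming and breaking bonds have made 51% of their change in bond order at the transition state, on average: by that measure (under 40% early, over 60% late) it is central; where it lies on the way, in per cent of the stretch, is another measure.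

And do the bonds change together or one after the other? H7-C4, H1-O2, H7-C7 and O1-H1 are about equally far along at the transition state. The blind forecast that O1-H1 would change before H7-C7 along the path stays open: the calculation does not settle it. Regarding the shape of the path, the forecast that the path would run in one stage holds: the path has a single stage.

Then, for H7-C7 and O1-H1, 78% into the stretch of the path in which the bonds change, the electronic energy at B3LYP-D3(BJ)/def2-SVP in the gas phase stands at 21.2 kcal/mol above the complex of the two partners; H7-C4 is 1.12 Å long (bond order 0.83), H1-O2 is 0.98 Å long (0.74), H7-C7 is 1.72 Å long (0.11), O1-H1 is 1.56 Å long (0.13).

At 78% of that stretch the path is not yet at its end: the energy there lies 11.4 kcal/mol above the minimum at the product end of the path. The calculation gives a reaction energy in electronic energy between the minima at the two ends of the path at B3LYP-D3(BJ)/def2-SVP in the gas phase that comes to 9.8 kcal/mol.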